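`[NH2:1][c:6]1[n:5][cH:4][cH:7][cH:9][n:3]1`

An amino group sits on C6 of a six-membered ring, and C6 stands between the two ring nitrogens, N3 and N5. Across the ring from C6 lies C7, a carbon with one hydrogen, whose neighbours are C4 and C9. The reaction as drawn is `[NH2:1][c:6]1[n:5][cH:4][cH:7][cH:9][n:3]1>>[CH2:7]1[CH:4]=[N:5][C:6](=[NH:1])[N:3]=[CH:9]1`.

Which bonds change? H1 leaves the amino nitrogen N1 and ends on C7. The N1-H1 bond breaks and C7-H1 forms. In the same step N1-C6 rises to a double bond, N5-C4 rises to a double bond and C9-N3 rises to a double bond, while C4-C7 drops to a single bond, C7-C9 drops to a single bond, and N3-C6 and N5-C6 go from aromatic to single bonds. The ring keeps its six atoms. In the drawn product N1 carries one hydrogen and C7 carries two.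

How high is the saddle point of this step, and what separates the two ends of the path? The saddle point and the minima on both sides were optimised at B3LYP-D3(BJ)/def2-SVP, and every other level below is a single point on those structures. The level is B3LYP-D3(BJ)/def2-SVP in the gas phase and the energies are given in electronic energy, unless something else is named; a barrier is counted from the minimum at the reactant end of the path. For this hydrogen shift the calculation finds a 94.0 kcal/mol barrier in electronic energy above the minimum at the reactant end of the path at B3LYP-D3(BJ)/def2-SVP in the gas phase. The two ends of the path are separated by a reaction energy of 38.6 kcal/mol in electronic energy between the minima at the two ends of the path at B3LYP-D3(BJ)/def2-SVP in the gas phase.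

What stands in place of these numbers when the dispersion term is taken out and the basis set stays? The same structures yield a 95.5 kcal/mol barrier in electronic energy above the minimum at the reactant end of the path at B3LYP/def2-SVP//B3LYP-D3(BJ)/def2-SVP in the gas phase. Their two ends come with a reaction energy of 38.7 kcal/mol in electronic energy between the minima at the two ends of the path at B3LYP/def2-SVP//B3LYP-D3(BJ)/def2-SVP in the gas phase. That settles what the term does at this saddle point: at B3LYP-D3(BJ)/def2-SVP, in electronic energy, the D3(BJ) dispersion term lowers the barrier, counted from the minimum at the reactant end of the path, by 1.5 kcal/mol.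

Next comes a level whose functional and basis set both differ from those of the optimisation. What does M06-2X/def2-TZVP give for this hydrogen shift? The single points come to a 93.4 kcal/mol barrier in electronic energy above the minimum at the reactant end of the path at M06-2X/def2-TZVP//B3LYP-D3(BJ)/def2-SVP in the gas phase. For the ends of the path they give a reaction energy of 37.4 kcal/mol in electronic energy between the minima at the two ends of the path at M06-2X/def2-TZVP//B3LYP-D3(BJ)/def2-SVP in the gas phase. Set against the level of the optimisation, going from B3LYP-D3(BJ)/def2-SVP to M06-2X/def2-TZVP//B3LYP-D3(BJ)/def2-SVP, in electronic energy in the gas phase, moves the barrier, counted from the minimum at the reactant end of the path, by 0.6 kcal/mol, which counts as about the same.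

One more level remains, with that same basis set and a further functional. What does ωB97M-V/def2-TZVP give on the same structures? Its single points come to a 91.4 kcal/mol barrier in electronic energy above the minimum at the reactant end of the path at ωB97M-V/def2-TZVP//B3LYP-D3(BJ)/def2-SVP in the gas phase. The ends of the path stand at a reaction energy of 36.6 kcal/mol in electronic energy between the minima at the two ends of the path at ωB97M-V/def2-TZVP//B3LYP-D3(BJ)/def2-SVP in the gas phase. Set against the level of the optimisation once more, going from B3LYP-D3(BJ)/def2-SVP to ωB97M-V/def2-TZVP//B3LYP-D3(BJ)/def2-SVP, in electronic energy in the gas phase, lowers the barrier, counted from the minimum at the reactant end of the path, by 2.6 kcal/mol.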